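`C[C:7]1=[CH:4][CH2:10][S:5](=O)(=O)[CH2:9][CH:1]=[C:2]1C#N>>C/[C:7]([CH:4]=[CH2:10])=[C:2](\C#N)[CH:1]=[CH2:9].O=[S:5]=O`

`C[C:7]1=[CH:4][CH2:10][S:5](=O)(=O)[CH2:9][CH:1]=[C:2]1C(=O)C(F)(F)F>>C/[C:7]([CH:4]=[CH2:10])=[C:2](\C(=O)C(F)(F)F)[CH:1]=[CH2:9].O=[S:5]=O`

Each of the two reactions drawn here, read from left to right, is a cheletropic loss of sulfur dioxide from a 2,7-dihydrothiepine 1,1-dioxide to a hexa-1,3,5-triene whose middle double bond is cis along the chain.

Same in both: a seven-membered ring of six carbons and one sulfur, S5, which carries two oxygens. Going round from sulfur, the ring runs C10, C4, C7, C2, C1, C9 and back to S5. C10 and C9 are the methylene carbons bonded to sulfur. The ring double bonds are C4-C7 and C2-C1, joined through the single bond C7-C2, so the ring contains a diene. C7 carries a methyl group in both the cyano member and the trifluoroacetyl member.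

The bond changes are the same for the two: C10-S5 breaks and C9-S5 breaks. The carbon skeleton stays connected, and the rest is a reshuffling of double bonds. C10-C4, C7-C2 and C1-C9 each rise to a double bond, while C4-C7 and C2-C1 each drop to a single bond. Sulfur leaves with its two oxygens as sulfur dioxide, the second product. The six ring carbons remain as an open chain, a triene with C10 and C9 as its methylene ends.

The one thing that differs is the group on C2, which stays there in the triene. The cyano member has a cyano group, bonded through its carbon. The trifluoroacetyl member has a carbonyl carbon bonded to C2, and that carbon also bears a trifluoromethyl group. C2 sits two bonds from C9 and three from C10.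

A barrier means, for both members, the height above the reactant at its lowest located minimum; each structure is the one optimised at B3LYP-D3(BJ)/def2-SVP, whatever the level of its energy; two barriers that lie 1.0 kcal/mol or less apart count as too close to call; the numbers compared are electronic energies in the gas phase.

At B3LYP-D3(BJ)/def2-SVP the barrier is 21.3 kcal/mol for the cyano member and 22.5 kcal/mol for the trifluoroacetyl member; the cyano member's is the lower by 1.2 kcal/mol.

The cyano member's barrier stands at 37.7 kcal/mol and the trifluoroacetyl member's at 39.5 kcal/mol at ωB97M-V/def2-TZVP, a gap of 1.8 kcal/mol with the cyano member as the lower.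

The barriers move by +16.4 kcal/mol for the cyano member and by +17.0 kcal/mol for the trifluoroacetyl member between B3LYP-D3(BJ)/def2-SVP and ωB97M-V/def2-TZVP; taken as the trifluoroacetyl member's barrier less the cyano member's, the gap is +1.2 kcal/mol at B3LYP-D3(BJ)/def2-SVP and +1.8 kcal/mol at ωB97M-V/def2-TZVP, a move of 0.6 kcal/mol.

For the 128 pairs counted in this class, which 92 reactions make up, the sizes of the moves have these medians: 17.0 kcal/mol for a barrier, 0.4 kcal/mol for a gap; for eight of ten gaps the move is 0.6 kcal/mol or less; the order that is called at B3LYP-D3(BJ)/def2-SVP, in 67 pairs, stands at ωB97M-V/def2-TZVP in 59, is turned round in none and is too close to call in 8; the count takes in this pair too.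

Should a further pair of this class come up, the estimate of the gap at ωB97M-V/def2-TZVP is the gap at B3LYP-D3(BJ)/def2-SVP, to within 0.6 kcal/mol in eight cases of ten; against a gap's 0.4 kcal/mol, a barrier's own median move is 17.0 kcal/mol: twice as much or more; how true either level is lies outside these numbers.

Here the gap moves by 0.6 kcal/mol, which is within the allowance of 0.6 kcal/mol; the order of the two holds, with the cyano member the lower at B3LYP-D3(BJ)/def2-SVP as at ωB97M-V/def2-TZVP.

How often such an estimate holds was counted on some computed cases of the class; for further cases it may hold less often.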